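`C[Si:1](C)(C)[N:7]1CC[C@@H](C(=O)C(F)(F)F)[C:2]1=[O:9]`

Start with what sits on the atoms that matter. Si1 carries three methyl groups, and its fourth bond goes to N7. N7 is a ring nitrogen bonded to three atoms: Si1, C2 and a methylene carbon. C2 is the carbonyl carbon of the amide, with O9 doubly bonded to it. So the reactant is a lactam with a trimethylsilyl group on nitrogen. The ring has five atoms: N7, two methylene carbons, a methine carbon and C2. The methine carbon stands next to C2 and is a stereocentre. It bears a hydrogen and a trifluoroacetyl group, attached through the ketone carbon, which in turn carries the trifluoromethyl group. Reaction as drawn: `C[Si:1](C)(C)[N:7]1CC[C@@H](C(=O)C(F)(F)F)[C:2]1=[O:9]>>C[Si:1](C)(C)[O:9][C:2]1=[N:7]CC[C@H]1C(=O)C(F)(F)F`. The step drawn here, read from left to right, is a 1,3-shift of a silyl group from nitrogen to oxygen.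

Four bonds change, all among Si1, N7, C2 and O9. Si1-O9 forms. Si1-N7 breaks. N7-C2 rises to a double bond. C2-O9 drops to a single bond. That makes one bond formed, one broken and two changed in order. What is new in the product is the silicon-oxygen bond and the double bond inside the five-membered ring. O9 now bears Si1 and a single bond to C2, while N7 carries the double bond to C2 and its single bond to the methylene carbon. The three methyl groups on Si1, the two methylene carbons and the trifluoroacetyl group stay as drawn on both sides.

The geometries come from B3LYP-D3(BJ)/def2-SVP; the barriers, electronic energies in the gas phase, count from the reactant at its lowest located minimum. The barrier of this step: 29.2 kcal/mol at B3LYP-D3(BJ)/def2-SVP; 29.1 kcal/mol at B3LYP-D3(BJ)/def2-TZVP; the move, -0.1 kcal/mol. For that change the class's median is -0.5 kcal/mol over 77 steps computed alike; eight of ten lie between -0.9 kcal/mol and -0.1 kcal/mol; this step lies at the upper edge of that span. In eight of ten or more of these steps the class's median, added to the barrier at B3LYP-D3(BJ)/def2-SVP, gave the barrier at B3LYP-D3(BJ)/def2-TZVP to within 0.4 kcal/mol: on a next step of the class computed alike allow for that much. On this step itself 29.2 kcal/mol with the median added gives 28.7 kcal/mol, 0.4 kcal/mol from the 29.1 kcal/mol at B3LYP-D3(BJ)/def2-TZVP: within that allowance.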